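Here is the step on the board today: `CCC(=O)[C:6]1=[CH:8][CH2:7][S:5][CH:3]=[CH:4]1>>CCC(=O)/[C:6]([CH:8]=[CH2:7])=[CH:4]/[CH:3]=[S:5]`. The forecaster thought at once of the carbon-sulfur double bond at the right-hand end, which would be a weak pi bond with poor overlap.

The step drawn here, read from left to right, is a six-electron ring opening of a 2H-thiopyran, in which the bond from sulfur to the saturated ring carbon breaks, to an open-chain thiocarbonyl compound with a cis middle double bond.

Take a pencil and read the left-hand structure with me, atom by atom. You have a six-membered ring with one sulfur atom in it. Going round, you meet C6, C8, C7, S5, C3 and C4. C6 carries the propanoyl group, and it carries that group at both ends of the step. The drawn double bonds of the ring are C6-C8 and C3-C4. C7 is the saturated ring carbon, joined to S5 and C8.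

What has to happen? S5-C7 breaks. Then C7-C8 rises to a double bond, C6-C4 rises to a double bond, and S5-C3 rises to a double bond. C8-C6 drops to a single bond, and C4-C3 drops to a single bond. Now follow the product along its chain: you go from C7 through C8 to C6, and on through C4 and C3 to S5. So the ring has become an open chain, with a methylene end at C7 and a thiocarbonyl end at C3.

Cover everything else for a moment and keep only the drawing in view. What should such an opening cost? The forecaster reasoned that the weak double bond would make the step clearly uphill. It expected a barrier above that of the oxygen analogue. The forecaster judged that the thiocarbonyl product would be distinctly less stable than the cyclic sulfide, and it guessed a barrier height from that.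

And where on the path should the transition state lie? The forecaster reasoned that an uphill step would shift it toward the product, so it concluded that the transition state would be late. It pictured S5-C7 as already long at that point. The forecaster assumed the stretch usual for a pericyclic transition state, applied to a normal carbon-sulfur single bond, and it derived a distance from that.

Now put the calculation beside all this. Begin with the overall form of the path. The path has a single stage.

Next, the bond that breaks. Computed, the path starts from S5-C7 at 1.83 Å at the reactant end of the path and reaches S5-C7 at 2.64 Å at the transition state. The forecast of 2.38 Å for S5-C7 was 0.26 Å too short.

What about the other bonds in the ring? The charges are IAO charges and the bond orders are of Wiberg's kind, in the IAO basis, at B3LYP-D3(BJ)/def2-SVP. Around the ring you find S5-C7 with a bond order of 0.29 at the transition state, S5-C3 with a bond order of 1.62 and C7-C8 with a bond order of 1.61. Next to them stand C6-C4 with a bond order of 1.45, C8-C6 with a bond order of 1.26 and C4-C3 with a bond order of 1.33.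

How far has the breaking bond come? S5-C7 has covered 77% of the way to its product bond order. The blind forecast that the transition state would be late holds: the transition state is late.

Look also at the two atoms that part company. For the sulfur atom you see 0.19 e on S5 at the reactant end of the path and then 0.00 e on S5 at the transition state. For the carbon partner you see -0.32 e on C7 at the reactant end of the path and then -0.21 e on C7 at the transition state.

Now to the energy. Unless something else is named, an energy here is an electronic energy at ωB97M-V/def2-TZVP on geometries from B3LYP-D3(BJ)/def2-SVP in the gas phase and a barrier is counted from the minimum at the reactant end of the path. Where does the open chain lie relative to the ring? Between the two you have a reaction energy of 28.8 kcal/mol at ωB97M-V/def2-TZVP//B3LYP-D3(BJ)/def2-SVP in the gas phase, in electronic energy, between the minima at the two ends of the path.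

How much do the surroundings matter for the climb? Going from the gas phase to a conductor-like polarizable continuum model of acetonitrile at B3LYP-D3(BJ)/def2-SVP, in electronic energy, moves the barrier, counted from the reactant at its lowest located minimum, by 0.6 kcal/mol: the two values count as about the same. You can repeat that test once more. Going from the gas phase to a conductor-like polarizable continuum model of toluene at B3LYP-D3(BJ)/def2-SVP, in electronic energy, moves the barrier, counted from the reactant at its lowest located minimum, by 0.3 kcal/mol: the two values count as about the same.

That leaves the height of the barrier itself. One set of structures, the saddle point and the minima on both sides as optimised at B3LYP-D3(BJ)/def2-SVP, gives a barrier in electronic energy above the minimum at the reactant end of the path in the gas phase of 25.4 kcal/mol at B3LYP-D3(BJ)/def2-SVP, 31.5 kcal/mol at M06-2X/6-31G(d), 32.4 kcal/mol at M06-2X/def2-TZVP, 31.4 kcal/mol at PBE0-D3(BJ)/def2-TZVP and 33.4 kcal/mol at ωB97M-V/def2-TZVP. The blind forecast of 31.0 kcal/mol for the barrier in electronic energy above the minimum at the reactant end of the path at ωB97M-V/def2-TZVP//B3LYP-D3(BJ)/def2-SVP in the gas phase was 2.4 kcal/mol too low.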